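The forecaster could see the two drawn sides of one step, `C[CH:7]1[NH:1][NH:3][CH2:5][CH2:9]1>>[H]/[N:3]=[NH+:1]\[CH-:7]C.[CH2:5]=[CH2:9]`, the list of bonds that change, and the level and medium of the calculation. It could see no energy, no distance and no bond order. Everything it said had to be reasoned from the drawing.

What does the drawing show? The reactant `C[CH:7]1[CH2:9][CH2:5][NH:3][NH:1]1` is a saturated ring of five atoms, N1, N3, C5, C9 and C7, with a methyl group on C7. On the product side stand two fragments, `[H]/[N:3]=[NH+:1]\[CH-:7]C` and `[CH2:5]=[CH2:9]`. C7-C9 breaks and C5-N3 breaks. C5-C9 rises to a double bond, and N1-N3 rises to a double bond. In the three-atom fragment N1 is drawn with the positive charge and C7 with the negative one. No bond to hydrogen changes.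

How high should the climb be? The forecaster reasoned that two sigma bonds are given up for one pi bond and a charge-separated fragment. It expected that fragment to be costly, so the products should lie high above the ring. The barrier should then stand above the products again, since the forecaster thought that the reverse joining has a climb of its own.

Where on the path should the saddle point sit? The forecaster expected it close to the fragments, with both breaking bonds already long.

How long should each breaking bond be there? The forecaster argued, mistakenly, that the methyl group would steady the charge building up on C7; that charge is drawn as negative, and a methyl group, a weak donor, does not steady a carbanion. It thought that the carbon end of the three-atom fragment would let go more readily. C7-C9 should therefore be the more stretched of the two, and C5-N3 was expected to hold back at a shorter distance.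

Now the geometry of the calculation. In the ring it finds a C7-C9 distance of 1.55 Å at the reactant end of the path and a C5-N3 distance of 1.48 Å. At the saddle point the calculation gives 2.26 Å for C7-C9 and 2.33 Å for C5-N3 at the transition state. The reacting atoms form a ring of five atoms there, and the path has a single stage.

How much bonding remains? Here by bond order is meant the Wiberg bond order in the IAO basis, by charge the IAO charge, at B3LYP-D3(BJ)/def2-SVP. By that count, the bond order of C7-C9 at the transition state, 0.35, and that of C5-N3, 0.33, are about the same. The calculation further gives C5-C9 with a bond order of 1.62 at the transition state and N1-N3 with a bond order of 1.30. As a measure of progress, on average the two breaking bonds stand at 66% of their change in bond order, and the calculation assigns a synchronicity of 0.98 at the transition state.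

Then the energies. For these, the level is ωB97M-V/def2-TZVP//B3LYP-D3(BJ)/def2-SVP in the gas phase and the energies are given in electronic energy, unless something else is named; a barrier is counted from the minimum at the reactant end of the path. The calculation gives a 61.6 kcal/mol barrier in electronic energy above the minimum at the reactant end of the path at ωB97M-V/def2-TZVP//B3LYP-D3(BJ)/def2-SVP in the gas phase. For the step from end to end it gives a reaction energy of 50.0 kcal/mol in electronic energy between the minima at the two ends of the path at ωB97M-V/def2-TZVP//B3LYP-D3(BJ)/def2-SVP in the gas phase.

What became of the guesses? On the height of the climb, the blind forecast of 48.0 kcal/mol for the barrier in electronic energy above the minimum at the reactant end of the path at ωB97M-V/def2-TZVP//B3LYP-D3(BJ)/def2-SVP in the gas phase came out 13.6 kcal/mol too low. On the place of the saddle point, the blind forecast that the transition state would be late holds: the saddle point is late. On the carbon-carbon distance, the blind forecast of 2.30 Å for C7-C9 at the transition state came out 0.04 Å too long, which counts as a hit. On the carbon-nitrogen distance, the forecast of 2.08 Å for C5-N3 came out 0.25 Å too short.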